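Student: One saddle point, several quoted barriers: which number is the barrier of this ring closure?

Tutor: Start from the drawing, `COC[C:9]#[N+:5][N-:2]/[CH:7]=[CH:6]/C>>COC[C:9]1=[N:5][N:2]=[CH:7][C@H:6]1C`. On the left, C9 carries a methoxymethyl group and is bonded to N5, which has a positive formal charge. N2 has a negative formal charge and is joined to C7, a vinyl carbon with one hydrogen. C6, the other vinyl carbon, carries a methyl group. The chain C9, N5, N2, C7, C6 has C9 and C6 as its two ends, and C9-C6 forms. N2-C7 rises to a double bond, C9-N5 drops from a triple to a double bond, and C7-C6 drops to a single bond. The product holds a five-membered ring.

As drawn, from left to right, this step is a 1,5-electrocyclisation of an N-vinyl nitrile imine.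

Three questions stand open. How high is the saddle point above the reactant? Where does the barrier land as the kind of energy changes? Where does it land as the method changes on the same geometries?

Here is our convention: unless the sentence names something else, read every energy as electronic energy at ωB97M-V/def2-TZVP on geometries from B3LYP-D3(BJ)/def2-SVP in the gas phase and every barrier as measured from the reactant at its lowest located minimum. On that footing, the ring closure has a barrier that comes to 13.5 kcal/mol in electronic energy above the reactant at its lowest located minimum at ωB97M-V/def2-TZVP//B3LYP-D3(BJ)/def2-SVP in the gas phase.

Now walk through the kinds of energy. Zero-point energy comes next, and with it the step shows a barrier that comes to 12.7 kcal/mol in electronic energy with zero-point energy above the reactant at its lowest located minimum at ωB97M-V/def2-TZVP//B3LYP-D3(BJ)/def2-SVP in the gas phase. For enthalpy, the calculation arrives at a barrier that comes to 12.1 kcal/mol in enthalpy above the reactant at its lowest located minimum at ωB97M-V/def2-TZVP//B3LYP-D3(BJ)/def2-SVP in the gas phase.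

The free energy of activation is the difference in Gibbs free energy between the saddle point and the reactant, the quantity that enters the rate constant of transition state theory. Here the step has a barrier that comes to 13.7 kcal/mol in free energy (harmonic, 1 atm) above the reactant at its lowest located minimum at ωB97M-V/def2-TZVP//B3LYP-D3(BJ)/def2-SVP in the gas phase. Treating the low modes differently gives a barrier that comes to 13.4 kcal/mol in free energy (low modes after Grimme, 1 atm) above the reactant at its lowest located minimum at ωB97M-V/def2-TZVP//B3LYP-D3(BJ)/def2-SVP in the gas phase.

The last choice is the standard state. The harmonic treatment then gives a barrier that comes to 13.7 kcal/mol in free energy (harmonic, 1 M) above the reactant at its lowest located minimum at ωB97M-V/def2-TZVP//B3LYP-D3(BJ)/def2-SVP in the gas phase. With the Grimme treatment, the step shows a barrier that comes to 13.4 kcal/mol in free energy (low modes after Grimme, 1 M) above the reactant at its lowest located minimum at ωB97M-V/def2-TZVP//B3LYP-D3(BJ)/def2-SVP in the gas phase.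

The same walk can be repeated at the level that produced the geometries. Starting there, going from electronic energy to electronic energy with zero-point energy at B3LYP-D3(BJ)/def2-SVP in the gas phase moves the barrier, counted from the reactant at its lowest located minimum, by 0.8 kcal/mol: the two values count as about the same. Next, going from electronic energy to enthalpy at B3LYP-D3(BJ)/def2-SVP in the gas phase lowers the barrier, counted from the reactant at its lowest located minimum, by 1.4 kcal/mol. For the free energy, going from electronic energy to free energy (harmonic, 1 atm) at B3LYP-D3(BJ)/def2-SVP in the gas phase moves the barrier, counted from the reactant at its lowest located minimum, by 0.2 kcal/mol: the two values count as about the same. With the low modes treated after Grimme, going from electronic energy to free energy (low modes after Grimme, 1 atm) at B3LYP-D3(BJ)/def2-SVP in the gas phase moves the barrier, counted from the reactant at its lowest located minimum, by 0.1 kcal/mol: the two values count as about the same.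

Now return to electronic energy, hold the structures still and change only the method. Keeping the structures of the saddle point and of the minima on both sides as B3LYP-D3(BJ)/def2-SVP gave them, the barrier in electronic energy above the reactant at its lowest located minimum in the gas phase is 16.8 kcal/mol at B3LYP-D3(BJ)/def2-SVP, 14.8 kcal/mol at B3LYP-D3(BJ)/6-31G(d), 16.3 kcal/mol at B3LYP-D3(BJ)/def2-TZVP, 15.6 kcal/mol at PBE0-D3(BJ)/def2-TZVP and 13.5 kcal/mol at ωB97M-V/def2-TZVP.

Each of these can also be read as a move away from the level of the geometries. Taking one such move, going from B3LYP-D3(BJ)/def2-SVP to B3LYP-D3(BJ)/6-31G(d)//B3LYP-D3(BJ)/def2-SVP, in electronic energy in the gas phase, lowers the barrier, counted from the reactant at its lowest located minimum, by 2.0 kcal/mol. Another gives this: going from B3LYP-D3(BJ)/def2-SVP to B3LYP-D3(BJ)/def2-TZVP//B3LYP-D3(BJ)/def2-SVP, in electronic energy in the gas phase, moves the barrier, counted from the reactant at its lowest located minimum, by 0.5 kcal/mol: the two values count as about the same. With a change of functional, going from B3LYP-D3(BJ)/def2-SVP to PBE0-D3(BJ)/def2-TZVP//B3LYP-D3(BJ)/def2-SVP, in electronic energy in the gas phase, lowers the barrier, counted from the reactant at its lowest located minimum, by 1.2 kcal/mol.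

Finally, look at where the step leads.

The path has a reaction energy of -36.3 kcal/mol in electronic energy between the minima at the two ends of the path at B3LYP-D3(BJ)/def2-SVP in the gas phase.

The ring closure shows a reaction energy of -48.6 kcal/mol in electronic energy between the minima at the two ends of the path at ωB97M-V/def2-TZVP//B3LYP-D3(BJ)/def2-SVP in the gas phase.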